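Put yourself in the forecaster's seat for a moment. What could it see? The drawn structures, the list of bonds that change, and the question asked. What could it see of the calculation? Nothing at all.

Here is the reaction as drawn: `C[N:6](C[C@H:7](N)[OH:9])[C:5](=O)O>>O=[C:5](O)[OH:9].C[N:6]1C[C@H:7]1N`. In the reactant `C[N:6](C[C@H:7](N)[OH:9])[C:5](=O)O`, the nitrogen N6 carries a methyl group, the carboxyl carbon C5 and a methylene group that is bonded to C7. The carbon C7 bears an amino group and the hydroxyl oxygen O9. On the product side you find two molecules, `O=[C:5](O)[OH:9]` and `C[N:6]1C[C@H:7]1N`. Which bonds change? C7-N6 forms and C5-O9 forms. C7-O9 breaks and N6-C5 breaks. The product with N6 and C7 holds a ring of three atoms. At the saddle point the reacting atoms N6, C5, O9 and C7 form a ring of four atoms.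

How did the forecaster get from there to its guesses? The forecaster reasoned that a four-membered arrangement would force poor orbital overlap. It reasoned that the lone pair on N6 should attack C7 from behind the departing O9, while O9 would be pulled toward C5 on the same side of the molecule. The forecaster argued that C5 should be stabilised by conjugation with N6 in the reactant, so that parting them would cost delocalisation energy. It thought that the amino group on C7 could soften the cost a little, and that the methyl group on N6 might make the nitrogen a slightly better nucleophile. The forecaster judged that the conversion should be uphill, so it expected a transition state that would look like the products. From this it expected a costly step, a forming bond from C7 to N6 that would already be fairly short, and a breaking bond from N6 to C5 that would be stretched to the same length.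

The energies are electronic energies at B3LYP-D3/TZVP in the gas phase, each side as the set optimised it, each molecule on its own: the energies and the saddle point come from the RGD1 data set, which assigned the saddle point to this reaction with a trained classifier and reports no path followed from it at a DFT level. Ours are the bond orders (Wiberg, IAO basis) and the IAO charges, at B3LYP-D3(BJ)/def2-SVP on the set's geometries.

Take the geometry of the four-membered ring before anything else. Where does the new ring bond stand? The optimised saddle point has C7-N6 measuring 2.38 Å at the transition state. On that distance, the forecast of 2.00 Å for C7-N6 was 0.38 Å too short. And the bond from the nitrogen to the carboxyl carbon? You find N6-C5 measuring 1.51 Å. The forecast of 2.00 Å for N6-C5 was 0.49 Å too long. For the two bonds to O9, C5-O9 at the transition state, 1.60 Å, is shorter than C7-O9, 2.41 Å.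

Now the energies. How high is the saddle point? The calculation gives a 67.7 kcal/mol barrier above the reactant. For this height, the blind forecast of 48.0 kcal/mol for the barrier was 19.7 kcal/mol too low. The two sides of the reaction differ by a reaction energy that comes to 50.4 kcal/mol. The way back has a 17.2 kcal/mol reverse barrier above the separate products.

How far has each bond come in the one picture at the saddle point? Look at the two bonds to C7: C7-O9 stands at 86% of its change in bond order at the transition state, and C7-N6 stands at 12% of its change in bond order. Then the two bonds to C5: C5-O9 stands at 60% of its change in bond order, and N6-C5 stands at 29% of its change in bond order. The four shares give a synchronicity of 0.63 at the transition state. On average the four forming and breaking bonds stand at 47% of their change in bond order at the transition state. On the look of the saddle point as a whole: the blind forecast that the transition state would be late does not hold: the transition state is central.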